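Which bonds change when this adduct turns into its product, and what stands at each reacting atom?

Look at the groups on the reacting atoms in `CC(C)O[C@H](C)[CH:8]=[O+:7][BH-:5](C)C>>CC(C)O[C@H](C)[CH2:8][O:7][B:5](C)C`: B5 carries two methyl groups and H5, and C8 carries one hydrogen and a stereogenic carbon, which in turn bears a methyl group, a hydrogen and an isopropoxy group. As drawn, from left to right, this step is a hydride shift from boron to carbon in the Lewis adduct of a borane and a carbonyl compound.

On the left stands a single molecule, `C[BH-:5](C)[O+:7]=[CH:8][C@@H](C)OC(C)C`, with two formal charges: plus on O7, which is double-bonded to C8, and minus on B5, which has four bonds. On the right stands a single neutral molecule, `C[B:5](C)[O:7][CH2:8][C@@H](C)OC(C)C`. In it C8 is a methylene carbon with two hydrogens, one of them the former H5, and B5 has three bonds, two to methyl groups and one to O7. The new bond is H5-C8. The bond that is lost is B5-H5, as H5 passes from boron to carbon. C8-O7 drops to a single bond, and O7 now carries no formal charge. The isopropoxy oxygen stands two bonds away from C8.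

The two levels differ in how the energy is computed, not in the structures: the geometries are those of B3LYP-D3(BJ)/def2-SVP; electronic energies in the gas phase are used throughout; reaction energies are differences between the reactant and the product, each at its lowest located minimum. At M06-2X/def2-TZVP this step's reaction energy is -50.2 kcal/mol; at ωB97M-V/def2-TZVP it is -48.2 kcal/mol, a shift of +2.0 kcal/mol. Over 253 counted steps of this class, the shift has a median of +2.2 kcal/mol, eight of ten from +1.8 kcal/mol to +2.6 kcal/mol; this step, one of those counted, lies inside that span. With a further step of this class in hand, add 2.2 kcal/mol to its reaction energy at M06-2X/def2-TZVP to estimate the one at ωB97M-V/def2-TZVP; 0.4 kcal/mol is the margin (how far that span reaches from its median); that margin is on the change of level alone. On this step: -50.2 kcal/mol plus 2.2 kcal/mol gives -48.0 kcal/mol; the value computed at ωB97M-V/def2-TZVP is -48.2 kcal/mol; the difference, 0.2 kcal/mol, is inside the margin.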